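What did the forecaster have to go on? It had the two reactants, `N=[C:4](N)[NH2:2]` and `C=[CH:7]C`, the two products, `[H]/N=[C:4](/N)[C:7](=C)C` and `[NH3:2]`, and the list of bonds that change. It had no geometry of the saddle point, no energy and no bond order. As drawn, C4 bears the amino nitrogen N2 along with two further nitrogens, and C7 bears H7, a methyl group and the double bond to the methylene end. Between the reactant and product pictures, C7-C4 forms and H7-N2 forms, while C7-H7 breaks and C4-N2 breaks. The four reacting atoms make a ring of four atoms at the transition state.

How did the reasoning go from there? The forecaster reasoned that a ring this tight could not keep the bonds to the hydrogen well aligned, and that the barrier should therefore be high whatever the substituents. The forecaster judged the vinylic hydrogen to be strongly bound. It thought that the methyl group would give little help. The forecaster argued that the lone pairs of the other two nitrogens stabilise the guanidine, and that making C4 a partially bonded centre with four neighbours would cost extra. To the forecaster, the amino group was a poor leaving group in a neutral setting with no catalyst. The forecaster assumed that the bonds made and the bonds lost would roughly balance in energy. From that balance it expected a central transition state. The forecaster pictured C7-H7 as stretched but not yet broken, and it expected H7-N2 to be substantially formed yet longer than a normal bond of its kind.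

The energies are electronic energies at B3LYP-D3/TZVP in the gas phase, each side as the set optimised it, each molecule on its own: the energies and the saddle point come from the RGD1 data set, which assigned the saddle point to this reaction with a trained classifier and reports no path followed from it at a DFT level. Ours are the bond orders (Wiberg, IAO basis) and the IAO charges, at B3LYP-D3(BJ)/def2-SVP on the set's geometries.

What has to be known about the geometry? The two bonds to the hydrogen come up for inspection. The optimised saddle point has H7-N2 at 1.09 Å at the transition state. On that nitrogen-hydrogen distance: the forecast of 1.28 Å for H7-N2 was 0.19 Å too long. The other bond of H7 is found as C7-H7 at 1.79 Å. The forecast of 1.38 Å for C7-H7 was 0.41 Å too short. The two bonds of the heavy atoms complete the ring, with C7-C4 at 2.28 Å and C4-N2 at 1.57 Å.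

How far has each bond changed in this one picture? Lengths alone leave that open, and the bond orders answer it. For the hydrogen's bonds, C7-H7 has made 82% of its change in bond order, and H7-N2 has made 71% of its change in bond order. For the bonds at C4, C7-C4 has made 29% of its change in bond order, and C4-N2 has made 30% of its change in bond order. Comparing across the two pairs, C7-H7 is further along than C7-C4 at the transition state, and H7-N2 is further along than C4-N2 at the transition state. For the four bonds as a set the analysis has a synchronicity of 0.70 at the transition state. Over the whole ring, the four forming and breaking bonds have made 53% of their change in bond order on average at the transition state. As to where the saddle point lies between the two sides, the blind forecast that the transition state would be central holds: the saddle point is central.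

What remains to be asked is the energy. How do the two sides compare? The calculation gives a reaction energy that comes to -0.4 kcal/mol. For the way back it yields a reverse barrier of 80.3 kcal/mol above the separate products. And how high is the forward climb? The saddle point stands at a barrier above the separate reactants that comes to 79.9 kcal/mol. Concerning this height, the blind forecast of 68.0 kcal/mol for the barrier was 11.9 kcal/mol too low.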